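The drawing comes first: `O=[S@:2]1[CH2:1][CH:9]=[CH:6][C@H:7](c2ccoc2)[O:8]1>>O=[S:2]=[O:8].c1cc(/[CH:7]=[CH:6]\[CH:9]=[CH2:1])co1`. C7 carries the furan ring and is bonded to O8. C1 is a methylene end bonded to S2. S2 also bears an oxygen outside the ring. C9 and C6 share the ring's double bond. The ring as drawn has six atoms: S2, C1, C9, C6, C7 and O8.

As drawn, from left to right, this step is a retro-hetero-Diels-Alder loss of sulfur dioxide from a sultine to a diene.

Now the changes, one at a time. C1-S2 breaks. C7-O8 breaks. C9-C6 drops to a single bond. C1-C9 rises to a double bond. C6-C7 rises to a double bond. O8-S2 rises to a double bond. That leaves sulfur dioxide and a diene with the furan ring on C7.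

How high is the barrier? I start with what a forecaster made of the structures alone. The forecaster expected an easy loss, since sulfur dioxide would leave as a very stable small molecule. The furan ring on C7 should ease the barrier further by stabilising the rupture of C7-O8 and by extending conjugation in the forming diene. The forecaster judged that trading two sigma bonds for new pi bonds should still cost electronic energy.

Now I need a number, and a convention for it. Barriers are counted from the reactant at its lowest located minimum; unless something else is named they are given in electronic energy, in the gas phase, at ωB97M-V/def2-TZVP//B3LYP-D3(BJ)/def2-SVP. The path computed for this step runs through the endo saddle point. The calculation gives a barrier of 25.9 kcal/mol in electronic energy above the reactant at its lowest located minimum at ωB97M-V/def2-TZVP//B3LYP-D3(BJ)/def2-SVP in the gas phase. The blind forecast of 23.0 kcal/mol for the barrier in electronic energy above the reactant at its lowest located minimum at ωB97M-V/def2-TZVP//B3LYP-D3(BJ)/def2-SVP in the gas phase came out 2.9 kcal/mol too low.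

That is the bare electronic figure. I move on to the other kinds of energy, one at a time. Zero-point energy is the vibrational energy that a molecule keeps even at absolute zero. With that term included, I write down a barrier of 24.3 kcal/mol in electronic energy with zero-point energy above the reactant at its lowest located minimum at ωB97M-V/def2-TZVP//B3LYP-D3(BJ)/def2-SVP in the gas phase. Then I take the enthalpy, and the computed value is a barrier of 24.4 kcal/mol in enthalpy above the reactant at its lowest located minimum at ωB97M-V/def2-TZVP//B3LYP-D3(BJ)/def2-SVP in the gas phase. Free energy is the next kind, and I note a barrier of 24.6 kcal/mol in free energy (harmonic, 1 atm) above the reactant at its lowest located minimum at ωB97M-V/def2-TZVP//B3LYP-D3(BJ)/def2-SVP in the gas phase. The low modes get their own treatment, and that yields a barrier of 24.3 kcal/mol in free energy (low modes after Grimme, 1 atm) above the reactant at its lowest located minimum at ωB97M-V/def2-TZVP//B3LYP-D3(BJ)/def2-SVP in the gas phase. The standard state comes last. Here I record a barrier of 24.6 kcal/mol in free energy (harmonic, 1 M) above the reactant at its lowest located minimum at ωB97M-V/def2-TZVP//B3LYP-D3(BJ)/def2-SVP in the gas phase, and beside it a barrier of 24.3 kcal/mol in free energy (low modes after Grimme, 1 M) above the reactant at its lowest located minimum at ωB97M-V/def2-TZVP//B3LYP-D3(BJ)/def2-SVP in the gas phase.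

Where does the count start? The minimum at the reactant end of the path is a starting point of its own. From there I count a barrier of 25.9 kcal/mol in electronic energy above the minimum at the reactant end of the path at ωB97M-V/def2-TZVP//B3LYP-D3(BJ)/def2-SVP in the gas phase.

I finish on where the step leads. I note a reaction energy of 7.0 kcal/mol in electronic energy between the minima at the two ends of the path at ωB97M-V/def2-TZVP//B3LYP-D3(BJ)/def2-SVP in the gas phase. I also have a reaction energy of 7.2 kcal/mol in electronic energy between the minima at the two ends of the path at B3LYP-D3(BJ)/def2-SVP in the gas phase. The calculation adds a reaction energy of 8.5 kcal/mol in electronic energy between the separate, relaxed molecules of the two sides at ωB97M-V/def2-TZVP//B3LYP-D3(BJ)/def2-SVP in the gas phase. The blind forecast of 8.0 kcal/mol for the reaction energy in electronic energy between the separate, relaxed molecules of the two sides at ωB97M-V/def2-TZVP//B3LYP-D3(BJ)/def2-SVP in the gas phase came out 0.5 kcal/mol too low, which counts as a hit.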